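Look at the groups on the reacting atoms in this drawing: `CC(C)/[CH:7]=[S+:9]/[O-:5].NC(=O)[CH:1]=[CH2:2]>>CC(C)[C@H:7]1[S:9][O:5][CH2:2][C@H:1]1C(N)=O`. The left-hand partner, `CC(C)/[CH:7]=[S+:9]/[O-:5]`, brings a chain of three reacting atoms: C7, S9 and O5. C7 carries one hydrogen and an isopropyl group, and a double bond joins it to S9. S9 bears a formal positive charge and has two neighbours, C7 and O5. O5 is the terminal oxygen and bears a formal negative charge. The right-hand partner, `[CH2:2]=[CH:1]C(N)=O`, brings two reacting atoms. C2 is a bare methylene end, with two hydrogens and no other group. C1 carries one hydrogen and a primary amide group, whose carbonyl carbon is bonded directly to C1. The isopropyl group and the amide group each stay intact from one side of the arrow to the other.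

As drawn, from left to right, this step is a 1,3-dipolar cycloaddition of a sulfine (a thiocarbonyl oxide) to an alkene.

Now for the bonds, taken one at a time. Two bonds form: C7-C1 and O5-C2. The new C7-C1 bond joins the carbon with the isopropyl group to the carbon with the amide group. The new O5-C2 bond joins the terminal oxygen to the methylene end. C7-S9 drops to a single bond, and C1-C2 drops to a single bond. S9-O5 is drawn with a single line on both sides of the arrow. The formal charges on S9 and O5 are absent from the drawn product.

The product, `CC(C)[C@H:7]1[S:9][O:5][CH2:2][C@H:1]1C(N)=O`, is a neutral five-membered ring. Going round it, the atoms run C7, S9, O5, C2, C1 and back to C7. Sulfur and oxygen are therefore neighbours in the ring, and C2 is now a methylene group between O5 and C1. The isopropyl group and the amide group sit on adjacent ring carbons, C7 and C1, and each of these carbons keeps one hydrogen. Both are drawn as stereocentres.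

At the saddle point the reacting atoms C7, S9, O5, C2 and C1 form a ring of five atoms, and its shape is endo, with the amide carbonyl group s-trans to the C1-C2 double bond. The question for the calculation is how far the two new bonds have come at that saddle point, and where this step stands among others of its class.

At B3LYP-D3(BJ)/def2-SVP in the gas phase: electronic energies, counted from the complex of the two partners; a bond's progress is the share made of its change in Wiberg bond order between the path's two ends. The barrier comes to 14.7 kcal/mol, the reaction energy to -30.3 kcal/mol. The saddle point has C7-C1 at 2.30 Å (bond order 0.33) and O5-C2 at 2.03 Å (bond order 0.40). At the saddle point the two forming bonds have come 37% of their way on the mean; its class, 299 steps computed alike, has a median of 37%, with eight of ten from 33% to 39%: this step lies inside that span. Of these steps the half with a reaction energy of -30.6 kcal/mol or under has its saddle points at a median of 36%, the other half at 38%: in this class the bonds have come less far at the saddle points of the more downhill steps; this step is of the less downhill half. Three classes, computed alike and ordered by their median reaction energies, each with that median and, behind it, the median of how far the bonds have come at its saddle points: 274 steps of the kind a retro-Diels-Alder loss of dinitrogen from a 3,6-dihydropyridazine to a diene: -31.5 kcal/mol, 38%; this step's own class, 299 steps: -30.6 kcal/mol, 37%; 32 steps of the kind a [2+2] cycloreversion of a cyclobutanone to a ketene and an alkene: +22.7 kcal/mol, 52%. On a next step of this step's class allow for 4 points to either side of the class's median: eight of ten or more of its steps lie within that; less far the more downhill that next step is. Oxidised sulfur needs a larger basis than def2-SVP. With the geometries unchanged, a better level, ωB97M-V/def2-TZVP, gives this step a barrier of 22.3 kcal/mol and a reaction energy of -25.0 kcal/mol. At ωB97M-V/def2-TZVP the median reaction energy for this step's class would be about -27 kcal/mol in place of -30.6 kcal/mol.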